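Which bonds have to be made and broken in `COC(=O)[C:2](/[CH:5]=[N:8]/C1OCCO1)=[N+:3]=[N-:1]>>COC(=O)[c:2]1[cH:5][n:8](C2OCCO2)[n:1][n:3]1`?

The step drawn here, read from left to right, is a ring closure of an alpha-diazoimine to a 1,2,3-triazole.

N8-N1 is the one bond that forms, and no bond breaks. N8-C5 and C2-N3 drop to single bonds, and C5-C2 rises to a double bond.

What sits at these atoms in the reactant? C2 is the diazo carbon: it carries the two-nitrogen chain, with a positive formal charge on the central N3 and a negative one on the terminal N1. C2 also bears the methyl ester group and C5. C5 bears one hydrogen and is the carbon of the imine. N8, the imine nitrogen, bears a saturated five-membered ring with two oxygens, attached through the carbon between those oxygens.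

What is new in the product? A five-membered ring of C2, C5, N8, N1 and N3, closed by N8-N1. N8 now has three single bonds: to C5, to N1 and to the saturated ring. N1 now has two ring neighbours, N8 and N3, and the formal charges on N1 and N3 are gone.

Counted from the reactant at its lowest located minimum: electronic energies, gas phase, geometries from B3LYP-D3(BJ)/def2-SVP throughout.

-2.5 kcal/mol: by so much this step's barrier moves from M06-2X/def2-TZVP, 12.7 kcal/mol, to ωB97M-V/def2-TZVP, 10.2 kcal/mol.

For that change the class's median is -2.4 kcal/mol over 80 steps computed alike; eight of ten lie between -3.0 kcal/mol and -1.9 kcal/mol; this step lies inside that span.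

Add the class's median to a barrier at M06-2X/def2-TZVP: in eight of ten or more of these steps the sum lay within 0.6 kcal/mol of the barrier at ωB97M-V/def2-TZVP; on a next step of the class allow for as much.

Left as it stands, this step's 12.7 kcal/mol at M06-2X/def2-TZVP lies 2.5 kcal/mol from its barrier at ωB97M-V/def2-TZVP; with the median added the sum reads 10.3 kcal/mol and misses by 0.1 kcal/mol: within the allowance.

This step belongs to the 80 steps counted.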